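One of the two molecules, `[BH3-:3][NH3+:7]`, carries a formal negative charge on boron B3 and a formal positive charge on nitrogen N7. Each of these two atoms holds hydrogens; H3 sits on B3 and H7 sits on N7. The other molecule, `COC(=O)OC[C:9](C)=[O:6]`, has a ketone group, C9 double-bonded to O6. C9 bears a methyl group on one side and a methylene group on the other, and that methylene is linked through oxygen to a methyl carbonate group.

The products are `[BH2:3][NH2:7]` and `COC(=O)OC[C@@H:9](C)[OH:6]`. Reading the labels across the arrow names the bonds that change. H3-C9 forms and B3-H3 breaks. H7-O6 forms and H7-N7 breaks. C9-O6 drops to a single bond, and C9 becomes a stereocentre bearing four different groups. The carbonate group is drawn the same on both sides.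

Two hydrogens travel between the same two molecules. Does the path pass through one stage or through several? In the calculation, the path has a single stage.

Where do the four atom pairs stand at a point on the reactant side of the stretch, and what does that point cost? Two conventions are needed to read it. For the energies, the level is B3LYP-D3(BJ)/def2-SVP in the gas phase and the energies are given in electronic energy, unless something else is named; a barrier is counted from the complex of the two partners. For the bonds, the bond orders are of Wiberg's kind, in the IAO basis. The things to look at are the two contacts from the hydrogens to the ketone group and the two bonds that hold those hydrogens in the reactant: at 25% of the stretch of the path in which the bonds change the electronic energy at B3LYP-D3(BJ)/def2-SVP in the gas phase is 10.0 kcal/mol above the complex of the two partners, with H7-O6 at 1.61 Å (bond order 0.13), H3-C9 at 1.71 Å (0.15), H7-N7 at 1.05 Å (0.77), B3-H3 at 1.25 Å (0.78).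

Where along the stretch does the top of the path lie? The search for the saddle point shows that the transition state lies at 44% of the stretch of the path in which the bonds change. As to its character, judged by how far the bond changes have come, the transition state is central.

How high is that top? The climb comes out as a 14.4 kcal/mol barrier in electronic energy above the complex of the two partners at B3LYP-D3(BJ)/def2-SVP in the gas phase. A single-point energy on the same geometries gives a 17.3 kcal/mol barrier in electronic energy above the complex of the two partners at ωB97M-V/def2-TZVP//B3LYP-D3(BJ)/def2-SVP in the gas phase.

Do the two transfers stand equally at the saddle point? Take the hydrogen that leaves boron: at the transition state, B3-H3 and H3-C9 are about equally far along. Then the hydrogen that leaves nitrogen: H7-O6 and H7-N7 are about equally far along at the transition state. Across the two transfers, B3-H3 is further along than H7-O6 at the transition state, and at the transition state, H7-N7 is less advanced than B3-H3.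

What remains is the product end of the stretch. The things to look at there are the alcohol's two new bonds at C9 and O6, and the distances that now separate H3 from B3 and H7 from N7: at 96% of the stretch of the path in which the bonds change the electronic energy at B3LYP-D3(BJ)/def2-SVP in the gas phase is 5.5 kcal/mol below the complex of the two partners, with H7-O6 at 0.97 Å (bond order 0.80), H3-C9 at 1.11 Å (0.85), H7-N7 at 1.95 Å (0.07), B3-H3 at 1.84 Å (0.08).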